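`c1([c:8]([C:9]#N)[c:4](-[c:1]2[cH:7]ccc([c:2]2[O:3]C)OC)[n:6]c(SC)n1C)=O`

Begin with the rings: you have a benzene ring and a pyrimidinone ring, and a single bond, C4-C1, joins them. `c1([c:8]([C:9]#N)[c:4](-[c:1]2[cH:7]ccc([c:2]2[O:3]C)OC)[n:6]c(SC)n1C)=O`

Both geometries and energies were computed with a neural network potential, OrbMol v2. What moves here? The step is the passage of two joined aromatic rings through a common plane.

Now walk round the pyrimidinone ring from N6. The next carbon carries a methylthio group, the next nitrogen carries a methyl group, and the carbon after that carries a carbonyl oxygen, which brings you to C8. On the benzene ring, the carbon bonded to C2 carries a second methoxy group. These outer groups stay out of the way of the turning bond, and your attention belongs on its neighbours. Of the four atoms beside the axis, N6 is bare, C8 bears a cyano group, C7 bears a hydrogen and C2 bears a methoxy group. Keep the labels in view: C9 is the cyano carbon, H7 is the hydrogen on C7, and O3 is the methoxy oxygen on C2.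

The drawing leaves the motion open. Which atoms meet as the rings pass, and how far do the rings turn? At the top C8 faces C7 and N6 faces C2. The passage with C8 facing C2 was not computed. The twist of one ring against the other goes from about 65° at the outset to 2° at the top and to about 60° at the finish. At the top the torsion angle C8-C4-C1-C2 comes to 177°.

How tight does each edge get? On the edge where C8 faces C7, the closest contact at the top is C9···H7 at 2.11 Å. On the edge where N6 faces C2, the closest contact at the top is N6···O3 at 2.63 Å.

And what happens to the frame that carries the rings? C4-C1 goes from 1.48 Å through 1.50 Å at the top to 1.48 Å. The angle C4-C1-C2 moves from 119° through 123° at the top to 119°. The potential was built to copy ωB97M-V in def2-TZVPD.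

What does the passage cost you? Gas-phase electronic energy is meant, counted from the starting minimum. The top of the path is a saddle point 8.7 kcal/mol above the start. The path started from a single initial conformer.

And how do the two ends compare? End minus start is 0.0 kcal/mol, too little to call one the lower.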